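`C[C:5](C)=[N:4][NH:7][CH3:8]`

Two bonds are at issue, C8-N4 and C8-N7, in the step `C[C:5](C)=[N:4][NH:7][CH3:8]>>C[C:5](C)=[N+:4]([NH-:7])[CH3:8]`. Steps of two public data sets, computed anew, with the same pattern of forming, breaking and order-changing bonds between the same elements make up its class. The reactant is the methylhydrazone of acetone, an open chain of C5, N4, N7 and C8 with no ring anywhere in the molecule. C5 carries two methyl groups and is drawn with a double bond to N4. N4 has two neighbours, C5 and N7, and no formal charge. N7 is bonded to N4, to one hydrogen and to C8. C8 is the carbon of a methyl group with its three hydrogens, and this group is the one part of the molecule that changes its place. In the step C8-N4 forms and C8-N7 breaks, so the methyl group passes from N7 to the neighbouring N4. The bond between N4 and N7 is present and drawn single in both structures. The three hydrogens of C8 stay on C8, and the hydrogen on N7 stays on N7. The two methyl groups on C5 are spectators in the drawn change of bonds, and C5-N4 is drawn as a double bond on both sides of the arrow. The product is an azomethine imine, and what is new in it is the bond C8-N4: N4 now has three neighbours and bears a formal positive charge, while N7, left with N4 and its hydrogen, bears a formal negative charge. The geometries come from B3LYP-D3(BJ)/def2-SVP; the barriers, electronic energies in the gas phase, count from the minimum at the reactant end of the path. Between M06-2X/def2-TZVP and ωB97M-V/def2-TZVP this step's barrier moves by -0.6 kcal/mol: from 88.5 kcal/mol to 87.9 kcal/mol. Over 59 steps of the class, computed alike, that change has a median of -0.1 kcal/mol; its middle eight tenths run from -1.8 kcal/mol to +0.6 kcal/mol: this step lies inside that span. A small median move, -0.1 kcal/mol: what counts on a next step of this class computed alike is the allowance, 1.7 kcal/mol around the barrier at M06-2X/def2-TZVP with the median added: it held in eight of ten or more of these steps. For this step the sum is 88.4 kcal/mol and the barrier at ωB97M-V/def2-TZVP 87.9 kcal/mol: 0.5 kcal/mol apart, within the allowance; without the median added the miss is 0.6 kcal/mol; this step is one of the 59 steps counted.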